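`CO[C@@H:8]([CH:9]=[CH2:6])[CH2:3][C:5](OC)=[CH2:7]`

Which bonds have to change? C6-C7 has to form and C8-C3 has to break in `CO[C@@H:8]([CH:9]=[CH2:6])[CH2:3][C:5](OC)=[CH2:7]>>CO/[CH:8]=[CH:9]\[CH2:6][CH2:7][C:5](OC)=[CH2:3]`. The rest can be read off the structures: C9-C8 rises to a double bond, C3-C5 rises to a double bond, C6-C9 drops to a single bond and C5-C7 drops to a single bond. C8 keeps its methoxy group and C5 keeps its own. As drawn, from left to right, this step is a Cope rearrangement.

At the saddle point the reacting atoms form a ring of six atoms, in the chair shape. What the structures cannot tell is the height of that saddle point, and any height belongs to some level of theory. So what has to be known? How high is the barrier at the level of the geometry, what is the reaction energy there, and what do other levels give on the same structures?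

The geometries come from one optimisation each, of the saddle point and of the minima on both sides. Here the level is B3LYP-D3(BJ)/def2-SVP in the gas phase, energies are told in electronic energy and a barrier is measured from the reactant at its lowest located minimum, save where something else is named. That level is the geometry's own, and every other level in what comes is a single point on those geometries.

How high, then? The step has a 34.1 kcal/mol barrier in electronic energy above the reactant at its lowest located minimum at B3LYP-D3(BJ)/def2-SVP in the gas phase. What separates its two ends? The calculation finds a reaction energy of -3.6 kcal/mol in electronic energy between the reactant and the product, each at its lowest located minimum at B3LYP-D3(BJ)/def2-SVP in the gas phase.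

Can one number be trusted to stand for every level? The next level shares its basis set with the geometry's own, and there the step has a 38.0 kcal/mol barrier in electronic energy above the reactant at its lowest located minimum at B3LYP/def2-SVP//B3LYP-D3(BJ)/def2-SVP in the gas phase. What is the shift? In electronic energy in the gas phase, the change from B3LYP-D3(BJ)/def2-SVP to B3LYP/def2-SVP//B3LYP-D3(BJ)/def2-SVP raises the barrier, counted from the reactant at its lowest located minimum, by 3.9 kcal/mol. For the two ends, this single point brings a reaction energy of -3.4 kcal/mol in electronic energy between the reactant and the product, each at its lowest located minimum at B3LYP/def2-SVP//B3LYP-D3(BJ)/def2-SVP in the gas phase.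

Now exchange that basis set for another, with the functional kept. The saddle point then stands at a 38.3 kcal/mol barrier in electronic energy above the reactant at its lowest located minimum at B3LYP/6-31G(d)//B3LYP-D3(BJ)/def2-SVP in the gas phase. And the shift? In electronic energy in the gas phase, the change from B3LYP-D3(BJ)/def2-SVP to B3LYP/6-31G(d)//B3LYP-D3(BJ)/def2-SVP raises the barrier, counted from the reactant at its lowest located minimum, by 4.2 kcal/mol. The two ends come to a reaction energy of -2.3 kcal/mol in electronic energy between the reactant and the product, each at its lowest located minimum at B3LYP/6-31G(d)//B3LYP-D3(BJ)/def2-SVP in the gas phase.

Next, hold this second basis set and exchange the functional. Here the step has a 38.8 kcal/mol barrier in electronic energy above the reactant at its lowest located minimum at M06-2X/6-31G(d)//B3LYP-D3(BJ)/def2-SVP in the gas phase. Again the shift has to be asked for: in electronic energy in the gas phase, the change from B3LYP-D3(BJ)/def2-SVP to M06-2X/6-31G(d)//B3LYP-D3(BJ)/def2-SVP raises the barrier, counted from the reactant at its lowest located minimum, by 4.7 kcal/mol. Between the ends lies a reaction energy of -2.0 kcal/mol in electronic energy between the reactant and the product, each at its lowest located minimum at M06-2X/6-31G(d)//B3LYP-D3(BJ)/def2-SVP in the gas phase.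

One level remains, with a functional and a basis set that have not yet appeared. What do the ends of the step show there? The answer is a reaction energy of -2.4 kcal/mol in electronic energy between the reactant and the product, each at its lowest located minimum at ωB97X-D/def2-TZVP//B3LYP-D3(BJ)/def2-SVP in the gas phase. And the saddle point? It stands at a 42.0 kcal/mol barrier in electronic energy above the reactant at its lowest located minimum at ωB97X-D/def2-TZVP//B3LYP-D3(BJ)/def2-SVP in the gas phase. The last question is the shift once more: in electronic energy in the gas phase, the change from B3LYP-D3(BJ)/def2-SVP to ωB97X-D/def2-TZVP//B3LYP-D3(BJ)/def2-SVP raises the barrier, counted from the reactant at its lowest located minimum, by 7.9 kcal/mol.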